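What does the step `N#CC[C:2]1=[CH:4][C:8](=O)[CH2:7]1>>N#CC[C:2]([CH:4]=[C:8]=O)=[CH2:7]` do to its bonds, how far has each bond come at the transition state, and how high is the barrier?

The reactant `N#CC[C:2]1=[CH:4][C:8](=O)[CH2:7]1` holds a four-membered ring. Around it, C8 carries the carbonyl oxygen, C7 is a methylene carbon joined to both C8 and C2, C4 bears one hydrogen, and C2 carries the cyanomethyl group, whose cyano group stands one carbon away from the ring. The product `N#CC[C:2]([CH:4]=[C:8]=O)=[CH2:7]` has no ring. Comparing the two drawings, C8-C7 breaks, C8-C4 rises to a double bond, C2-C7 rises to a double bond, and C4-C2 drops to a single bond. C8 ends up doubly bound to both C4 and its oxygen, and C7 becomes a methylene end on C2.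

The step drawn here, read from left to right, is an electrocyclic ring opening of a cyclobutenone to a vinylketene.

Three questions on the saddle point come next. How long is the breaking bond there? How far have the bonds changed? How do the two ends of the breaking bond carry charge? Charges are IAO charges and bond orders are Wiberg bond orders in the IAO basis, at B3LYP-D3(BJ)/def2-SVP.

For the breaking bond, the optimised structures have C8-C7 at 1.57 Å at the reactant end of the path and C8-C7 at 2.09 Å at the transition state. Its bond order answers the second question: the calculation finds a bond order of 0.45 for C8-C7, and C8-C7 stands at 54% of its change in bond order. The three ring bonds that remain show a bond order of 1.32 for C8-C4, a bond order of 1.33 for C2-C7 and a bond order of 1.41 for C4-C2.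

The two ends of the breaking bond start with 0.38 e on C8 at the reactant end of the path and -0.31 e on C7. At the saddle point the charges are 0.41 e on C8 at the transition state and -0.38 e on C7.

Where does this structure lie between reactant and product? The transition state is central, and the path runs in one stage.

That leaves the energy: how high is the climb, and where does the step end? The setting, unless another is named: electronic energy, ωB97M-V/def2-TZVP//B3LYP-D3(BJ)/def2-SVP, the gas phase, with a barrier measured from the reactant at its lowest located minimum. For the ring opening, the calculation gives a barrier that comes to 27.9 kcal/mol above the reactant at its lowest located minimum, in electronic energy at ωB97M-V/def2-TZVP//B3LYP-D3(BJ)/def2-SVP in the gas phase. The step closes with a -2.3 kcal/mol reaction energy between the reactant and the product, each at its lowest located minimum, in electronic energy at ωB97M-V/def2-TZVP//B3LYP-D3(BJ)/def2-SVP in the gas phase.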